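Faced with `c1cccc2c1NC(/C2=C1\C(=O)N(C(S1)=S)[CH2:7][CH:8]=[CH2:2])=O.c12C(=O)[N:4]([O:5])C(=O)c1cccc2>>N1c2ccccc2/C(C1=O)=C1/C(N([CH:7][CH:8]=[CH2:2])C(S1)=S)=O.c1c2C([N:4](C(c2ccc1)=O)[OH:5])=O`, the forecaster reasoned that the oxyl oxygen O5 should pull H7 off C7. The forecaster was given the drawings, the changing bonds, the method and what was asked, and no number. Read left to right, the step is a hydrogen atom transfer to the phthalimide N-oxyl radical.

What has to be known to estimate the height of this step? The first need is the worth of the radical left on carbon. The forecaster reasoned that the radical at C7 would be allylic and spread over C7 and C2. It expected some further help from the nitrogen lone pair. It judged that help to be limited because the flanking carbonyl and thiocarbonyl groups draw on the same lone pair.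

And what of the balance between the two bonds? The forecaster concluded that the carbon-hydrogen bond should be weak. It reasoned that the two bonds should roughly balance, so the step should lie close to thermoneutral.

What does the oxygen ask of the bond it attacks? The forecaster argued that the electrophilic oxyl would prefer an electron-rich carbon-hydrogen bond. It expected the imide-like nitrogen to make C7 less electron-rich, so polar help should be weak and the barrier should rise a little. It also expected the free energy to add somewhat to the electronic barrier.

Where should the hydrogen sit? The forecaster expected a roughly central hydrogen at the transition state. It reasoned that C7-H7 should be stretched and that H7-O5 should be the shorter of the two because an oxygen-hydrogen bond is naturally shorter at equilibrium.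

To fix the terms for all that comes next, gas-phase free energy (low modes after Grimme, 298 K, 1 atm) is meant, measured from the partners' complex. The neural network potential OrbMol v2 provided both geometries and energies. The potential was fitted to ωB97M-V with def2-TZVPD. A small network taught on like steps at the potential's target DFT level adjusted the electronic energies and left the geometries unchanged.

How do the two sides of the step compare? The calculation yields a reaction energy of 2.5 kcal/mol, between the two end minima, the products lying together as one complex. And how high is the saddle between them? This step carries a 24.8 kcal/mol barrier. The blind guess of 14.0 kcal/mol for the barrier lies 10.8 kcal/mol under the calculated value. The barrier starts from one arrangement and conformer of the partners, and a lower one may exist.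

What do the bonds around the transferred hydrogen show? For the allyl fragment, three structures give C8-C7 measuring 1.50 Å in the path's first minimum, C8-C7 at 1.47 Å at the transition state and C8-C7 at 1.39 Å in the path's last minimum. The same three structures give C2-C8 at 1.32 Å at the start of the path, C2-C8 at 1.33 Å at the transition state and C2-C8 at 1.37 Å at the path's product end. On the oxyl partner they give an N4-O5 separation of 1.25 Å at the reactant end, N4-O5 at 1.32 Å in the transition structure and N4-O5 at 1.36 Å at the path's end.

What has to be known next is how far H7 stands from C7. The calculation places C7-H7 at 1.09 Å at the path's start beside C7-H7 measuring 1.29 Å at the saddle. The forecast of 1.30 Å for C7-H7 is 0.01 Å longer than the calculated value.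

And how far from O5 does H7 stand? Here the comparison is H7-O5 at 0.98 Å at the path's end beside H7-O5 measuring 1.26 Å at the saddle point. The guess of 1.21 Å for H7-O5 is 0.05 Å shorter than the calculated value. The thermal terms come from the uncorrected potential.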